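I begin with what the forecaster could see. It could see the structures, the bonds that change, the level and the medium. It could see no number of the calculation. So I put myself in the same seat and start with the drawing: `Br[C:5]#[CH:1].Cl[B:2](Cl)[Cl:6]>>Cl[B:2](Cl)/[CH:1]=[C:5](/Br)[Cl:6]`.

The step drawn here, read from left to right, is a haloboration of an alkyne, boron and the halogen adding to one side over four centres.

Partner A is `[CH:1]#[C:5]Br`, which bears C1 and C5, and partner B is `Cl[B:2](Cl)[Cl:6]`, which bears B2 and Cl6.

I read the left side. Two carbons share a triple bond. C1 bears a hydrogen and C5 bears the bromine. Boron carries three chlorines, and Cl6 is the one that moves. Now the right side. Boron is bonded to C1 and Cl6 is bonded to C5. The bromine stays on C5. The triple bond is drawn as a double bond. Two bonds form, C1-B2 and C5-Cl6. One breaks, B2-Cl6. That much is settled by the drawing alone.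

Now the forecaster's reasoning, step by step. The forecaster expected the bromine to draw density out of the triple bond. It reasoned that this would dampen the alkyne's attack on boron and push the barrier up. The forecaster thought the weakening of the boron-chlorine bond would cost energy. It expected the forming carbon-boron bond to repay that cost only partly at the saddle point.

Next, the lengths. The forecaster reasoned that the carbon-boron bond would form ahead of the chlorine transfer, since boron would be the electrophile. It expected the chlorine to leave only as charge gathered on C5. B2-Cl6 should therefore be moderately stretched. C5-Cl6 should stay long, beyond a normal carbon-chlorine bond but inside van der Waals contact.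

Last, the look of the saddle point. The forecaster reasoned that the bond to boron would be advanced and the chlorine migration only partly developed. With a strongly exothermic net reaction in view, the forecaster concluded that the transition state should be central.

That is all I carry over. I turn to the calculation, and I take energies to begin with. Energies are given in free energy (harmonic, 1 atm) at PBE0-D3(BJ)/def2-TZVP//B3LYP-D3(BJ)/def2-SVP in the gas phase, unless something else is named, and a barrier is counted from the complex of the two partners.

I want the height of the step. On the geometries optimised at B3LYP-D3(BJ)/def2-SVP, the saddle point's and those of the minima on both sides, the barrier in free energy (harmonic, 1 atm) above the complex of the two partners in the gas phase comes to 21.0 kcal/mol at B3LYP-D3(BJ)/def2-SVP, 20.4 kcal/mol at B3LYP/6-31G(d), 22.5 kcal/mol at B3LYP-D3(BJ)/def2-TZVP, 27.1 kcal/mol at M06-2X/def2-TZVP and 19.2 kcal/mol at PBE0-D3(BJ)/def2-TZVP.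

On the height from the complex, the blind forecast of 19.0 kcal/mol for the barrier in free energy (harmonic, 1 atm) above the complex of the two partners at PBE0-D3(BJ)/def2-TZVP//B3LYP-D3(BJ)/def2-SVP in the gas phase lies 0.2 kcal/mol under the calculated value and counts as a hit.

I check the saddle point next. It carries a single imaginary frequency of 292i cm-1. I ask what moves in that mode. C5-Cl6 makes up 81% of the stretching of the three forming and breaking bonds in the imaginary mode.

I also note where the path ends. It ends with a -20.6 kcal/mol reaction energy in free energy (harmonic, 1 atm) between the minima at the two ends of the path at PBE0-D3(BJ)/def2-TZVP//B3LYP-D3(BJ)/def2-SVP in the gas phase.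

Now the geometry, one bond at a time. I take the bond that breaks. The calculation starts it with a B2-Cl6 distance of 1.75 Å at the reactant end of the path. The saddle point has a B2-Cl6 distance of 1.92 Å at the transition state.

The forecast of 2.10 Å for B2-Cl6 is 0.18 Å longer than the calculated value.

I move to the new bond at C5. The optimised structure at the product end of the path has a C5-Cl6 distance of 1.72 Å at the product end of the path. The saddle point has a C5-Cl6 distance of 2.55 Å at the transition state.

The forecast of 2.45 Å for C5-Cl6 is 0.10 Å shorter than the calculated value and counts as a hit.

One bond remains. The saddle point has a C1-B2 distance of 1.68 Å. The product end of the path has a C1-B2 distance of 1.54 Å at the product end of the path.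

Lengths are done, so I go to electrons. The bond orders are of Wiberg's kind, in the IAO basis and the charges are IAO charges, at B3LYP-D3(BJ)/def2-SVP.

Which way does charge run? The gap from the HOMO of partner A to the LUMO of partner B at B3LYP-D3(BJ)/def2-SVP, 5.9 eV, is smaller than the gap from the HOMO of partner B to the LUMO of partner A at B3LYP-D3(BJ)/def2-SVP, 8.6 eV. At the saddle point, partner A has given up 0.36 e of charge at the transition state.

How far has each bond come? C1-B2 has made 66% of its change in bond order at the transition state. For the bond that breaks, B2-Cl6 has made 33% of its change in bond order. For the other new bond, C5-Cl6 has made 18% of its change in bond order. I take the average as well. The three forming and breaking bonds have made 39% of their change in bond order on average.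

On the position of the saddle point along the path, the blind forecast that the transition state would be central does not hold: this is an early transition state.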